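Two groups stand at the ends of the reacting chain in `C[SiH:2](C)[CH2:7]/[CH:4]=[CH:8]/C1OCCO1>>C[SiH:2](C)[C@H:8](C1OCCO1)[CH:4]=[CH2:7]`: silicon Si2, bearing two methyl groups and one hydrogen, is attached to the methylene carbon C7, and the alkene carbon C8 bears a cyclic acetal. The step drawn here, read from left to right, is a 1,3-silyl shift of an allylsilane.

The reactant `C[SiH:2](C)[CH2:7]/[CH:4]=[CH:8]/C1OCCO1` has a chain of three carbons, C7, C4 and C8. C7 bears two hydrogens and Si2. C4 bears one hydrogen and stands between the other two, joined to C7 by a single bond and to C8 by a double bond. C8 bears one hydrogen and the acetal carbon, and the double bond is drawn trans, with C7 and the acetal carbon on opposite sides. The acetal carbon bears one hydrogen and two oxygens, and these oxygens are linked through two methylene carbons, giving a five-membered ring of two oxygens and three carbons. This ring has the same connections on both sides of the reaction as drawn. Silicon has four substituents on both sides, and the two methyl groups and the hydrogen remain on it. The step changes four bonds. Si2-C8 forms and Si2-C7 breaks, leaving silicon bonded at the other end of the chain. C7-C4 rises to a double bond, and C4-C8 drops to a single bond. The product `[CH2:7]=[CH:4][C@@H:8](C1OCCO1)[SiH:2](C)C` has a terminal vinyl group made up of C4 and C7, and C8 is now a saturated stereocentre bearing Si2, the acetal carbon, C4 and one hydrogen, drawn with a single configuration.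

On geometries from B3LYP-D3(BJ)/def2-SVP throughout: electronic energies in the gas phase, with barriers from the reactant at its lowest located minimum. -2.0 kcal/mol: by so much this step's barrier moves from B3LYP-D3(BJ)/def2-SVP, 50.3 kcal/mol, to ωB97M-V/def2-TZVP, 48.3 kcal/mol. In its class, 138 steps computed alike, the same change comes to -1.5 kcal/mol in the median and to between -2.7 kcal/mol and 0.0 kcal/mol in eight of ten: this step lies inside that span. For a next step of this class computed alike: add the class's median to the barrier at B3LYP-D3(BJ)/def2-SVP and allow for 1.5 kcal/mol: in eight of ten or more of these steps the sum lay that near the barrier at ωB97M-V/def2-TZVP. This step's own sum, 48.8 kcal/mol, misses its barrier at ωB97M-V/def2-TZVP by 0.5 kcal/mol: within the allowance; with nothing added the two barriers lie 2.0 kcal/mol apart; this step is itself among the 138 steps counted.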